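`C/C=[CH:1]\[NH:2][NH:6][CH:8]=O`

Let us put the reactant on the board, `C/[CH:9]=[CH:1]\N[NH:6][CH:8]=O`, and see what sits around the atoms that matter. There is a carbon-carbon double bond, C9 to C1, with a methyl group on C9. C1 carries a nitrogen, that nitrogen carries N6, and N6 carries the formyl carbon C8 with its oxygen. In the numbering of the other channel the nitrogen on C1 is N2, as in `C/C=[CH:1]\[NH:2][NH:6][CH:8]=O`.

Now the fork. In channel 2, written `C/[CH:9]=[CH:1]\N[NH:6][CH:8]=O>>C[CH:9]([CH:8]=O)[CH:1]1N[NH:6]1`, C8-C9 forms, N6-C1 forms and N6-C8 breaks. The product `CC(C=O)C1NN1` is one molecule with a three-membered ring of one carbon and two nitrogens, and the formyl group stands on the carbon that bears the methyl group. In channel 1, written `C/C=[CH:1]\[NH:2][NH:6][CH:8]=O>>C/C=[CH:1]\[CH:8]=O.[H]/[N:6]=[N:2]/[H]`, C8-C1 forms while N6-C8 breaks and N2-C1 breaks. The two nitrogens leave as `[H]/N=N/[H]`, and what remains is the unsaturated aldehyde `C/C=C\C=O`. In each channel the reacting atoms form a ring of four at the transition state.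

What would we say with the structures alone? The forecaster reasoned that channel 1 has to cut two strong bonds for one new bond. It thought that the partial bond between the vinyl carbon and the carbonyl carbon would give back little. For channel 2 the forecaster argued that the alkene carbon C9 should be nucleophilic toward C8, and that two new bonds would be set against one broken. The forecaster expected that channel 2 would have the lower barrier.

We need a convention for the energies: barriers are counted from the reactant as the data set optimised it on its own; unless something else is named they are given in electronic energy, in the gas phase, at B3LYP-D3/TZVP. The energies are the RGD1 data set's own, at B3LYP-D3/TZVP; the set assigned each saddle point to its reaction with a trained classifier and reports no path followed from any of them at a DFT level; bond orders and charges are ours, at B3LYP-D3(BJ)/def2-SVP on the data set's geometries. On which channel sits below: the blind forecast that channel 2 would have the lower barrier holds: the barrier in electronic energy at B3LYP-D3/TZVP in the gas phase (above the reactant as the data set optimised it on its own) on channel 2, 73.9 kcal/mol, is lower than that on channel 1, 98.0 kcal/mol. The blind forecast of 8.0 kcal/mol for the gap by which channel 2 would lie below the other, both barriers taken in electronic energy at B3LYP-D3/TZVP in the gas phase (above the reactant as the data set optimised it on its own), came out 16.1 kcal/mol too small.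

Now we look at each saddle point in turn. The optimised structure has C8-C9 at 1.87 Å and N6-C1 at 1.76 Å and N6-C8 at 1.58 Å at the transition state of channel 2. To speak of how much each bond has changed we need a measure: the bond orders are of Wiberg's kind, in the IAO basis, at B3LYP-D3(BJ)/def2-SVP on the data set's geometries. With that measure, C8-C9 has made 58% of its change in bond order at the transition state of channel 2, N6-C1 has made 52% of its change in bond order, and N6-C8 has made 38% of its change in bond order. For the migrating formyl carbon, C8-C9 is further along than N6-C8 at the transition state of channel 2.

Turning to the extrusion, we find C8-C1 at 1.75 Å and N6-C8 at 1.65 Å and N2-C1 at 1.93 Å at the transition state of channel 1. In bond order, C8-C1 has made 61% of its change in bond order, N6-C8 has made 44% of its change in bond order, and N2-C1 has made 57% of its change in bond order. Again for the formyl carbon, at the transition state of channel 1, C8-C1 is further along than N6-C8. Where the saddle points lie between their two sides: the transition state is central in both channels.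

The product sides come next: the reaction energy in electronic energy at B3LYP-D3/TZVP in the gas phase (between the molecules of the two sides, each as the data set optimised it on its own) on channel 1, 38.1 kcal/mol, is higher than that on channel 2, 24.5 kcal/mol.

And the verdict for the board: channel 2 has the lower barrier of the two channels told here, and the barrier in electronic energy at B3LYP-D3/TZVP in the gas phase (above the reactant as the data set optimised it on its own) of channel 2 lies 24.1 kcal/mol below that of channel 1.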